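Look at the ring as drawn in `CC(C)(C)[C:2]1=[C:3](C(F)(F)F)[O:9][C:1](=[O:7])[C:4]1=[O:6]` and in `CC[C:2]1=[C:3](C(F)(F)F)[O:9][C:1](=[O:7])[C:4]1=[O:6]`: count with me, and you reach five atoms. What sits on it? C1 carries the carbonyl oxygen O7 and is bonded to O9 and C4. C4 carries O6, C3 bears a trifluoromethyl group, and C2 bears the group we vary, tert-butyl in one member and ethyl in the other. Which bonds must go? O9-C1 breaks and C1-C4 breaks, so C1 leaves with O7 as carbon monoxide. What remains opens to a ketene: C4-C2 rises to a double bond, C2-C3 drops to a single bond, and O9-C3 rises to a double bond, while C1-O7 rises to a triple bond in the departing carbon monoxide. The varied group therefore stands on C2, an atom that forms and breaks no bond of its own but stands next to C4, which loses C1.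

What would you expect from the structures alone? The forecaster reasoned that a tert-butyl group would be pressed between the trifluoromethyl group on C3 and the carbonyl at C4. It reasoned that an ethyl group could turn its methyl aside. The forecaster expected that pressure to ease once C1 departed. It expected this relief to be greater for tert-butyl than for ethyl. It concluded that the tert-butyl member would have the lower barrier and guessed a size for the gap.

Now to the calculation: the level is ωB97M-V/def2-TZVP//B3LYP-D3(BJ)/def2-SVP in the gas phase and the energies are given in electronic energy, unless something else is named; a barrier is counted from the reactant at its lowest located minimum. On the direction of the effect, the blind forecast that the tert-butyl member would have the lower barrier does not hold: the barrier in electronic energy above the reactant at its lowest located minimum at ωB97M-V/def2-TZVP//B3LYP-D3(BJ)/def2-SVP in the gas phase for the tert-butyl member, 33.5 kcal/mol, is higher than that for the ethyl member, 28.5 kcal/mol. The blind forecast of 2.0 kcal/mol for the gap by which the tert-butyl member would lie below the other, both barriers taken in electronic energy above the reactant at its lowest located minimum at ωB97M-V/def2-TZVP//B3LYP-D3(BJ)/def2-SVP in the gas phase, came out 7.0 kcal/mol too large. So what has the change on C2 done to the barrier? In the calculation, the barrier in electronic energy above the reactant at its lowest located minimum at ωB97M-V/def2-TZVP//B3LYP-D3(BJ)/def2-SVP in the gas phase of the tert-butyl member lies 5.0 kcal/mol above that of the ethyl member.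

Next come the transition states, with a word on the yardstick: the bond orders are of Wiberg's kind, in the IAO basis, at B3LYP-D3(BJ)/def2-SVP. Which ring bond to C1 has moved on further, O9-C1 or C1-C4? At the transition state of the tert-butyl member, O9-C1 is further along than C1-C4. Turn to the ethyl member: at the transition state of the ethyl member, O9-C1 is further along than C1-C4. And if you set the lengths and the shares of bond-order change side by side? The two members are about the same in the O9-C1 distance, the C1-C4 distance, the share of its change in bond order that O9-C1 has made and the share of its change in bond order that C1-C4 has made, all at the transition state. Where on the path do the two stand? The transition state is late in both members.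

Where does the step end? For the separated products, the reaction energy in electronic energy between the separate, relaxed molecules of the two sides at ωB97M-V/def2-TZVP//B3LYP-D3(BJ)/def2-SVP in the gas phase for the tert-butyl member, 7.4 kcal/mol, is lower than that for the ethyl member, 11.7 kcal/mol. Finally, put the pair at the level of the geometries beside all this. The barrier in electronic energy above the reactant at its lowest located minimum at B3LYP-D3(BJ)/def2-SVP in the gas phase for the ethyl member, 28.4 kcal/mol, is lower than that for the tert-butyl member, 34.4 kcal/mol.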